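Question: for the reaction `C[CH:7](N)[NH:8][CH:2](C)[CH:3](C)O>>C/[C:7](N)=[NH+:8]\[CH-:2]C.C[CH2:3]O`, which bonds change, how high is the barrier, where does the transition state lie, and do the bonds change together or one after the other?

Answer. C7 carries a methyl group, an amino group and the hydrogen H7, and it is bonded to N8. N8 bears one hydrogen and links C7 to C2. C2 carries a methyl group and one hydrogen and is bonded to C3. C3 carries a methyl group, a hydroxyl group and one hydrogen. So C7 is bonded to two nitrogens and C3 to one oxygen, and C7, N8, C2 and C3 make up an open chain.

The right-hand side shows two fragments. `C[CH-:2]/[NH+:8]=[C:7](\C)N` keeps C7, N8 and C2, with a formal positive charge on N8 and a formal negative charge on C2. `C[CH2:3]O` keeps C3, which now holds the former H7. Setting the two sides against each other gives the list of changes: C3-H7 forms, C3-C2 breaks, C7-H7 breaks, and C7-N8 rises to a double bond. By bond order is meant the Wiberg bond order in the IAO basis, by charge the IAO charge.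

From the structures alone one would expect C7 to give up H7 with its electron pair. The forecaster reasoned that the two nitrogens at C7 would make it an excellent hydride donor. The forecaster thought that C3 would be a poor hydride acceptor as long as it stayed tetravalent. The forecaster reasoned that C3 would turn electrophilic only once C3-C2 had largely loosened. The hydroxyl oxygen should then stabilise the positive character developing at C3 and invite the hydride. The forecaster concluded that C3-C2 would change before C3-H7. The carbanion released at C2 should be poorly stabilised. The forecaster inferred that bond breaking would have to go far before the hydride shift. The transition state would then be late. The forecaster pictured a path in two stages, with carbon-carbon stretching and then hydride motion. The forecaster judged the height of the barrier from the weak acceptor and the high-energy charge-separated products.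

Now to the calculation, read from the reactant end of the path towards the product end. The level is B3LYP-D3(BJ)/def2-SVP in the gas phase and the energies are given in electronic energy, unless something else is named; a barrier is counted from the minimum at the reactant end of the path. Three distances are the ones to follow: the new contact C3-H7, and the two bonds C3-C2 and C7-H7 that are to go. On the climb, look at where H7 stands relative to C3 and C7, and at the separation of C3 from C2.

At 25% of the stretch of the path in which the bonds change the electronic energy at B3LYP-D3(BJ)/def2-SVP in the gas phase is 55.9 kcal/mol above the minimum at the reactant end of the path, with C3-H7 at 2.06 Å (bond order 0.03), C3-C2 at 2.23 Å (0.69), C7-H7 at 1.08 Å (0.89).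

The next place to look at is the saddle point of the path, with the same three bonds in view. Where does the transition state lie? The transition state lies at 76% of the stretch of the path in which the bonds change. At 76% of the stretch of the path in which the bonds change the electronic energy at B3LYP-D3(BJ)/def2-SVP in the gas phase is 76.6 kcal/mol above the minimum at the reactant end of the path, with C3-H7 at 1.54 Å (bond order 0.37), C3-C2 at 2.74 Å (0.30), C7-H7 at 1.29 Å (0.56). The point at 76% of that stretch is not the path's end: its energy stands 40.5 kcal/mol above the minimum at the product end of the path. The step has a reaction energy in electronic energy between the minima at the two ends of the path at B3LYP-D3(BJ)/def2-SVP in the gas phase that comes to 36.1 kcal/mol.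

How high is the saddle point? In the calculation the climb comes out as a 76.6 kcal/mol barrier in electronic energy above the minimum at the reactant end of the path at B3LYP-D3(BJ)/def2-SVP in the gas phase. Beside it stands an 88.8 kcal/mol barrier in electronic energy above the minimum at the reactant end of the path at ωB97M-V/def2-TZVP//B3LYP-D3(BJ)/def2-SVP in the gas phase. For the height, the blind forecast of 58.0 kcal/mol for the barrier in electronic energy above the minimum at the reactant end of the path at B3LYP-D3(BJ)/def2-SVP in the gas phase was 18.6 kcal/mol too low. Turning to the place of the saddle point on the path: the blind forecast that the transition state would be late does not hold: judged by how far the bond changes have come, the transition state is central.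

Do the bonds change together or one after the other? For the two bonds at H7, along the path C3-H7 and C7-H7 change together. At the transition state, C7-H7 is less advanced than C3-C2. As for the sequence of the carbon-carbon and carbon-hydrogen changes, the blind forecast that C3-C2 would change before C3-H7 along the path has the numbers leaning in its favour: they put C3-C2 ahead, though not by enough on every measure for a firm call. The forecast that the path would run in two stages does not hold: along the path the bonds change in one stage. On the same geometries the more reliable ωB97M-V/def2-TZVP gives this step a reaction energy of +47.4 kcal/mol.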